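I start with what the two paths share. Both begin from the same pair of molecules: `CC(C)O[C:4](=[O:5])[CH:10]=[C:9]=[O:1]` and `C[C:6]#[CH:7]`. I read the ketene carefully. C4 carries the isopropyl ester oxygen and the acyl oxygen O5. C10 links C4 to C9, and C9 is the ketene carbon with O1 on it. In propyne, C6 carries the methyl group and C7 carries the hydrogen.

Two ends of the ketene take part on either path: O5 and C9. Each of them takes one alkyne carbon, and two new bonds form. Each product is drawn with a six-membered ring. In both products, O1 stays on C9 and the isopropyl ester oxygen stays on C4.

Now the fork. Propyne has two different ends. Which end goes where?

One path is drawn as `CC(C)O[C:4](=[O:5])[CH:10]=[C:9]=[O:1].C[C:6]#[CH:7]>>CC(C)O[c:4]1[o:5][cH:7][c:6](C)[c:9](=[O:1])[cH:10]1`. Here O5-C7 forms and C9-C6 forms. The methyl-bearing carbon C6 bonds to the ketene carbon, and the product is `C[c:6]1[cH:7][o:5][c:4](OC(C)C)[cH:10][c:9]1=[O:1]`. Its ring runs through C4, O5, C7, C6, C9 and C10, in that order. The hydrogen-bearing carbon sits beside O5. I call this the substituted carbon at ketene carbon path.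

The other path is drawn as `CC(C)O[C:4](=[O:5])[CH:10]=[C:9]=[O:1].C[C:6]#[CH:7]>>CC(C)O[c:4]1[o:5][c:6](C)[cH:7][c:9](=[O:1])[cH:10]1`. Here O5-C6 forms and C9-C7 forms. C6 bonds to the acyl oxygen, and the product is `C[c:6]1[cH:7][c:9](=[O:1])[cH:10][c:4](OC(C)C)[o:5]1`. Its ring runs through C4, O5, C6, C7, C9 and C10, in that order. The methyl-bearing carbon sits beside O5. I call this the substituted carbon at acyl oxygen path.

That fixes the fork, and I commit to these two drawings. Three questions are open. How far has each new bond come at each transition state? How high is each barrier? Which path has the lower one?

I need a measure for the bonds, and I fix it now: bond orders are Wiberg bond orders in the IAO basis, at B3LYP-D3(BJ)/def2-SVP. I take the substituted carbon at ketene carbon path. At the oxygen end, O5-C7 has covered 16% of the way to its product bond order at the transition state of the substituted carbon at ketene carbon path. At the ketene carbon end, C9-C6 has covered 31% of the way to its product bond order.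

I turn to the substituted carbon at acyl oxygen path and ask the same thing. At the oxygen end, O5-C6 has covered 11% of the way to its product bond order at the transition state of the substituted carbon at acyl oxygen path. At the other end, C9-C7 has covered 41% of the way to its product bond order.

Next I need heights, and I fix the convention: unless something else is named, an energy here is an electronic energy at ωB97M-V/def2-TZVP on geometries from B3LYP-D3(BJ)/def2-SVP in the gas phase, and a barrier is counted from the separated molecules. I set the two paths side by side. Going from the substituted carbon at ketene carbon path to the substituted carbon at acyl oxygen path lowers the barrier in electronic energy above the separated molecules at ωB97M-V/def2-TZVP//B3LYP-D3(BJ)/def2-SVP in the gas phase by 4.8 kcal/mol, from 27.4 kcal/mol to 22.6 kcal/mol. For the fork, the substituted carbon at acyl oxygen path is favoured over the substituted carbon at ketene carbon path, of the paths computed.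

What sets the two transition states apart? I take it one question at a time. Where do they stand on their paths? The transition state is early in both paths. How much bond change has happened by then? The mean share of their change in bond order that the two forming bonds have made at the transition state of the substituted carbon at ketene carbon path, 24%, and that at the transition state of the substituted carbon at acyl oxygen path, 26%, are about the same. How evenly do the two new bonds share that change? The synchronicity at the transition state of the substituted carbon at ketene carbon path, 0.69, is larger than that at the transition state of the substituted carbon at acyl oxygen path, 0.42. Which bond has come further on the acyl oxygen path? At the transition state of the substituted carbon at acyl oxygen path, O5-C6 is less advanced than C9-C7.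

Now the two products. The reaction energy in electronic energy between the separate, relaxed molecules of the two sides at ωB97M-V/def2-TZVP//B3LYP-D3(BJ)/def2-SVP in the gas phase on the substituted carbon at acyl oxygen path, -44.2 kcal/mol, is lower than that on the substituted carbon at ketene carbon path, -42.3 kcal/mol.

One question is left. How do the barriers look at the level that supplied the geometries? The barrier in electronic energy above the separated molecules at B3LYP-D3(BJ)/def2-SVP in the gas phase on the substituted carbon at ketene carbon path, 19.0 kcal/mol, is higher than that on the substituted carbon at acyl oxygen path, 14.8 kcal/mol.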